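Which bonds change in this diazo ketone, and how high is the barrier to that change?

Start with the groups on the reacting atoms, in the reaction as drawn: `C[C@@H:6](c1ccoc1)[C:2](=O)[CH:8]=[N+:7]=[N-:3]>>C[C@@H:6](c1ccoc1)[CH:8]=[C:2]=O.[N:7]#[N:3]`. The step drawn here, read from left to right, is a Wolff rearrangement.

In the reactant, C2 is a carbonyl carbon with three neighbours: its oxygen, C6 and C8. On one side stands C6, a stereocentre that carries a methyl group, a hydrogen and a furan ring, attached through a ring carbon that is not bonded to the ring oxygen. On the other side stands C8, which carries one hydrogen and the diazo group. That group is a chain of two nitrogens: N7, bonded to C8 and drawn with a positive charge, and the terminal N3, drawn with a negative charge. C8-N7 and N7-N3 are both drawn as double bonds.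

Now the changes between these labelled atoms. Two bonds break: C6-C2 and C8-N7. One bond forms: C6-C8. C2-C8, drawn as a single bond in the reactant, rises to a double bond, and N7-N3 rises to a triple bond. N7 and N3 leave as a nitrogen molecule, `N#N`. The other product, `C[C@H:6]([CH:8]=[C:2]=O)c1ccoc1`, is a ketene: C2 now bears the oxygen and C8, each by a double bond, and C8 bears C6 and its hydrogen. C6 is still a stereocentre in the drawing, with C8 in the place that C2 held, so the drawn configuration is retained.

Barriers from the reactant at its lowest located minimum, in electronic energy, in the gas phase, on geometries optimised at B3LYP-D3(BJ)/def2-SVP. From B3LYP-D3(BJ)/def2-SVP to B3LYP-D3(BJ)/def2-TZVP this step's barrier goes from 42.9 kcal/mol to 38.0 kcal/mol: by -4.9 kcal/mol. The class's own record, 97 steps computed alike: a median move of -5.7 kcal/mol, eight of ten from -6.3 kcal/mol to -4.9 kcal/mol: this step lies at the upper edge of that span. Add the class's median to a barrier at B3LYP-D3(BJ)/def2-SVP: in eight of ten or more of these steps the sum lay within 0.8 kcal/mol of the barrier at B3LYP-D3(BJ)/def2-TZVP; on a next step of the class allow for as much. On this step itself 42.9 kcal/mol with the median added gives 37.2 kcal/mol, 0.8 kcal/mol from the 38.0 kcal/mol at B3LYP-D3(BJ)/def2-TZVP: within that allowance.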